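`C1C[N+:2]([O-:3])=[CH:5]C1.C[C:8](C)=[CH:9]C(F)F`

Let us start with the ring in which the bonds change: five atoms, O3, N2, C5, C8 and C9, which we read off the reaction as drawn, `C1C[N+:2]([O-:3])=[CH:5]C1.C[C:8](C)=[CH:9]C(F)F>>C[C:8]1(C)[C@@H:5]2CCC[N:2]2[O:3][C@@H:9]1C(F)F`. As drawn, from left to right, this step is a 1,3-dipolar cycloaddition of a nitrone to an alkene. On the left, N2 carries the formal positive charge and O3 the formal negative one, and N2 is double-bonded to C5. The alkene has two methyl groups on C8 and a difluoromethyl group on C9. Two bonds form, C5-C8 and O3-C9. C5-N2 drops to a single bond, and so does C8-C9. The transition state is endo, with the difluoromethyl group as the reference group.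

So we have one saddle point on the board. How high is it, and what do we mean by "the barrier" when several kinds of energy can be quoted for it? We need a convention: unless something else is named, barriers are counted from the separated molecules and given in electronic energy, in the gas phase, at ωB97M-V/def2-TZVP//B3LYP-D3(BJ)/def2-SVP. On that footing, the calculation places the saddle point at a 14.5 kcal/mol barrier above the separated molecules, in electronic energy at ωB97M-V/def2-TZVP//B3LYP-D3(BJ)/def2-SVP in the gas phase.

Now we go through the kinds of energy in turn. With zero-point energy included, we have a 16.2 kcal/mol barrier above the separated molecules, in electronic energy with zero-point energy at ωB97M-V/def2-TZVP//B3LYP-D3(BJ)/def2-SVP in the gas phase. Alongside it we can write the shift itself: going from electronic energy to electronic energy with zero-point energy at B3LYP-D3(BJ)/def2-SVP in the gas phase raises the barrier, counted from the separated molecules, by 1.7 kcal/mol. Enthalpy comes next, with a 15.5 kcal/mol barrier above the separated molecules, in enthalpy at ωB97M-V/def2-TZVP//B3LYP-D3(BJ)/def2-SVP in the gas phase. For free energy, the board shows a 30.1 kcal/mol barrier above the separated molecules, in free energy (harmonic, 1 atm) at ωB97M-V/def2-TZVP//B3LYP-D3(BJ)/def2-SVP in the gas phase.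

What about the soft vibrations? The treatment of low modes after Grimme gives each vibration an entropy between that of a harmonic oscillator and that of a free rotor, the softer the vibration the closer to the rotor, while zero-point energy and enthalpy stay harmonic. With that treatment we write down a 30.5 kcal/mol barrier above the separated molecules, in free energy (low modes after Grimme, 1 atm) at ωB97M-V/def2-TZVP//B3LYP-D3(BJ)/def2-SVP in the gas phase.

That leaves the standard state. For the harmonic treatment, we now have a 28.2 kcal/mol barrier above the separated molecules, in free energy (harmonic, 1 M) at ωB97M-V/def2-TZVP//B3LYP-D3(BJ)/def2-SVP in the gas phase. With the low modes after Grimme, the entry is a 28.6 kcal/mol barrier above the separated molecules, in free energy (low modes after Grimme, 1 M) at ωB97M-V/def2-TZVP//B3LYP-D3(BJ)/def2-SVP in the gas phase.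

Where does the step lead? The calculation finds a reaction energy of -20.0 kcal/mol between the minima at the two ends of the path, in electronic energy at ωB97M-V/def2-TZVP//B3LYP-D3(BJ)/def2-SVP in the gas phase. We note a reaction energy of -13.2 kcal/mol between the minima at the two ends of the path, in electronic energy at B3LYP-D3(BJ)/def2-SVP in the gas phase.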